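Start with what is drawn. In `COC[C:7]([CH2:5][O:9][CH:2]=[CH2:8])=[CH2:4]` the oxygen O9 links two unsaturated pieces. On one side it carries a vinyl group, C2 doubly bonded to the methylene end C8. On the other side it is bonded to the methylene C5, which hangs on C7. C7 in turn is doubly bonded to the methylene C4 and also bears a methoxymethyl side chain, the only group next to the reacting atoms that takes no part. The product `COC[C:7](=[CH2:5])[CH2:4][CH2:8][CH:2]=[O:9]` is an aldehyde. To get there, C8-C4 forms and O9-C5 breaks. Around them C2-O9 rises to a double bond, C5-C7 rises to a double bond, C8-C2 drops to a single bond and C7-C4 drops to a single bond. At the transition state the reacting atoms form a ring of six atoms, and the path studied is the boat.

What would one expect from the structures alone? The forecaster reasoned that the boat ring should cost somewhat above what the chair costs. The forecaster judged that the methoxymethyl group on C7 would shift the barrier only slightly, since it should neither conjugate nor stabilise partial charges. The forecaster thought that the side-chain oxygen would be too remote to take part, so the barrier was expected to stay close to that of the unsubstituted parent. On the sequence, the forecaster argued that the carbon-oxygen bond would stretch ahead of the carbon-carbon bond closing, because the growing carbonyl should stabilise the loosened bond. The forecaster pictured a geometry that would still lie between the two ends, and it guessed a central transition state. The forecaster assumed that both changes would go through a single transition state with no intermediate between them.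

Now the path itself, with two conventions to fix beforehand. Throughout, energies are given in electronic energy at B3LYP-D3(BJ)/def2-SVP in the gas phase, unless something else is named, and a barrier is counted from the minimum at the reactant end of the path. Also, by bond order is meant the Wiberg bond order in the IAO basis, by charge the IAO charge.

Look at the two ends of the ring, C8 facing C4 and O9 still attached to C5, where the stretch of bond changes opens: 3% into the stretch of the path in which the bonds change, the electronic energy at B3LYP-D3(BJ)/def2-SVP in the gas phase stands at 16.4 kcal/mol above the minimum at the reactant end of the path; C8-C4 is 2.71 Å long (bond order 0.04), O9-C5 is 1.49 Å long (0.87).

Next comes the question of where the top of the hill stands. In the calculation, the transition state lies at 41% of the stretch of the path in which the bonds change. On its place between the two ends, the blind forecast that the transition state would be central holds: judged by how far the bond changes have come, the transition state is central. At the transition state, C8-C4 is less advanced than O9-C5. The two midpoints are these: O9-C5 is half changed at 38% of the stretch of the path in which the bonds change, and C8-C4 is half changed at 55% of that stretch. As to the sequence, the blind forecast that O9-C5 would change before C8-C4 along the path has the numbers leaning in its favour: they put O9-C5 ahead, though not by enough on every measure for a firm call.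

How high is the top? The path's own saddle point corresponds to a barrier of 30.6 kcal/mol in electronic energy above the minimum at the reactant end of the path at B3LYP-D3(BJ)/def2-SVP in the gas phase. A single-point energy on the same geometry gives a barrier of 35.8 kcal/mol in electronic energy above the minimum at the reactant end of the path at ωB97M-V/def2-TZVP//B3LYP-D3(BJ)/def2-SVP in the gas phase. For the height, the blind forecast of 33.0 kcal/mol for the barrier in electronic energy above the minimum at the reactant end of the path at B3LYP-D3(BJ)/def2-SVP in the gas phase lies 2.4 kcal/mol over the calculated value.

Beyond the top, the thing to check is whether the profile shows any further feature on the way to the aldehyde. The blind forecast that the path would run in one stage holds: the path has a single stage.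

Finally, look at the same two atom pairs at the product end of the stretch, where C8 and C4 are neighbours in the new carbon chain and O9 belongs to the carbonyl: 97% into the stretch of the path in which the bonds change, the electronic energy at B3LYP-D3(BJ)/def2-SVP in the gas phase stands at 0.3 kcal/mol above the minimum at the reactant end of the path; C8-C4 is 1.67 Å long (bond order 0.91), O9-C5 is 2.41 Å long (0.04).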